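`FC(F)(F)C[C:5]#[CH:3].C1CO[BH:1]O1`

Start with what sits on the reacting atoms. C3 is the end of the triple bond and carries its own hydrogen. C5, the inner alkyne carbon, carries a methylene group, and that methylene carries the trifluoromethyl group. B1 holds H1 and two oxygens, and those oxygens are tied to each other through two methylene carbons. Drawn out, the step reads `FC(F)(F)C[C:5]#[CH:3].C1CO[BH:1]O1>>FC(F)(F)C[C:5](=[CH2:3])[B:1]1OCCO1`.

The step drawn here, read from left to right, is a hydroboration of an alkyne by a free monomeric borane, boron and hydrogen adding to one side over four centres.

On the right, C5-B1 is a new bond and C3-H1 is a new bond. B1-H1 breaks, and C5-C3 is triple on the left and double on the right. The boron ends up on the inner carbon and the hydrogen on the terminal one.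

Anyone planning this reaction asks for one figure: how high is the barrier? Which figure, though? What happens to it when the kind of energy changes, when other methods are used on the same geometries, and when solvent is brought in?

What follows is electronic energy at ωB97M-V/def2-TZVP on geometries from B3LYP-D3(BJ)/def2-SVP in the gas phase, with each barrier counted from the separated molecules, wherever nothing else is named. The saddle point stands at a 33.7 kcal/mol barrier at ωB97M-V/def2-TZVP//B3LYP-D3(BJ)/def2-SVP in the gas phase, in electronic energy, above the separated molecules.

Zero-point energy is the next term to bring in, and with it the step has a 33.7 kcal/mol barrier at ωB97M-V/def2-TZVP//B3LYP-D3(BJ)/def2-SVP in the gas phase, in electronic energy with zero-point energy, above the separated molecules. The enthalpy of activation is the enthalpy of the saddle point minus the enthalpy of the starting molecules. For this step the calculation has a 33.2 kcal/mol barrier at ωB97M-V/def2-TZVP//B3LYP-D3(BJ)/def2-SVP in the gas phase, in enthalpy, above the separated molecules. Free energy comes next, with a 45.6 kcal/mol barrier at ωB97M-V/def2-TZVP//B3LYP-D3(BJ)/def2-SVP in the gas phase, in free energy (harmonic, 1 atm), above the separated molecules. With the low modes handled their own way, the step stands at a 46.3 kcal/mol barrier at ωB97M-V/def2-TZVP//B3LYP-D3(BJ)/def2-SVP in the gas phase, in free energy (low modes after Grimme, 1 atm), above the separated molecules. With the standard state changed, the harmonic figure stands at a 43.8 kcal/mol barrier at ωB97M-V/def2-TZVP//B3LYP-D3(BJ)/def2-SVP in the gas phase, in free energy (harmonic, 1 M), above the separated molecules. The low-mode figure then stands at a 44.4 kcal/mol barrier at ωB97M-V/def2-TZVP//B3LYP-D3(BJ)/def2-SVP in the gas phase, in free energy (low modes after Grimme, 1 M), above the separated molecules.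

Now the same geometries under other methods. With the saddle point and the minima on both sides kept as optimised at B3LYP-D3(BJ)/def2-SVP, the barrier in electronic energy above the separated molecules in the gas phase comes to 30.8 kcal/mol at B3LYP-D3(BJ)/def2-SVP, 38.7 kcal/mol at B3LYP/6-31G(d), 33.7 kcal/mol at M06-2X/6-311+G(d,p), 33.4 kcal/mol at ωB97X-D/6-311+G(d,p) and 33.7 kcal/mol at ωB97M-V/def2-TZVP. Method by method, with B3LYP-D3(BJ)/def2-SVP as the reference, B3LYP/6-31G(d)//B3LYP-D3(BJ)/def2-SVP gives a barrier, counted from the separated molecules, that is 7.9 kcal/mol higher, in electronic energy in the gas phase. Next in the row, with B3LYP-D3(BJ)/def2-SVP as the reference, M06-2X/6-311+G(d,p)//B3LYP-D3(BJ)/def2-SVP gives a barrier, counted from the separated molecules, that is 2.9 kcal/mol higher, in electronic energy in the gas phase. Last in the row, with B3LYP-D3(BJ)/def2-SVP as the reference, ωB97X-D/6-311+G(d,p)//B3LYP-D3(BJ)/def2-SVP gives a barrier, counted from the separated molecules, that is 2.6 kcal/mol higher, in electronic energy in the gas phase.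

Solvent comes at the end. The barrier, counted from the separated molecules, moves by 0.1 kcal/mol on the way from the gas phase into a conductor-like polarizable continuum model of acetonitrile, at B3LYP-D3(BJ)/def2-SVP, in electronic energy: the two values count as about the same. With the second model of that solvent, the barrier, counted from the separated molecules, moves by 0.3 kcal/mol on the way from the gas phase into the SMD (solvation model based on density) continuum model of acetonitrile, at B3LYP-D3(BJ)/def2-SVP, in electronic energy: the two values count as about the same. Turning to the other solvent, the barrier, counted from the separated molecules, moves by 0.0 kcal/mol on the way from the gas phase into a conductor-like polarizable continuum model of toluene, at B3LYP-D3(BJ)/def2-SVP, in electronic energy: the two values count as about the same. With its second model, the barrier, counted from the separated molecules, moves by 0.1 kcal/mol on the way from the gas phase into the SMD (solvation model based on density) continuum model of toluene, at B3LYP-D3(BJ)/def2-SVP, in electronic energy: the two values count as about the same.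

Where does the step lead, once `C=C(CC(F)(F)F)B1OCCO1` is reached? The step ends with a -46.1 kcal/mol reaction energy at ωB97M-V/def2-TZVP//B3LYP-D3(BJ)/def2-SVP in the gas phase, in electronic energy, between the minima at the two ends of the path. It also carries a -47.2 kcal/mol reaction energy at B3LYP-D3(BJ)/def2-SVP in the gas phase, in electronic energy, between the minima at the two ends of the path.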